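Three bonds are at issue in `c1(ccc(F)cc1)/[N:4]=[CH:9]/CCC(CCC)(CCC)[N+]([O-])=O.[CH:7](=[CH:10]\[N:6]1[C@@H](CCC1)[C:5](=O)[OH:8])/C>>C1CC/[N+:6](=[CH:10]/[C@H:7]([C@H:9]([NH:4]c2ccc(cc2)F)CCC(CCC)(CCC)[N+](=O)[O-])C)[C@@H]1[C:5](=O)[O-:8]`. C9-C7 forms between the two molecules, N4-H8 forms, and H8-O8 breaks. In kind, the step is an addition of a proline enamine to an imine. In the substrate C9 is doubly bonded to N4, and N4 bears the fluorinated aryl ring. In the propanal proline enamine C7 is doubly bonded to C10, C10 is bonded to N6, and the acid group carries H8 on O8. C10-C7 falls to a single bond, N6-C10 becomes double, and C9-N4 drops to a single bond. The product, a single molecule, bears a formal positive charge on N6 and a formal negative charge on O8.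

How high is the barrier to this step? In which kind of energy is it quoted, and from which zero?

One convention covers this discussion: barriers count from the separate molecules, as gas-phase electronic energy, unless noted. Energies and geometries were computed with the neural network potential OrbMol v2. For this step the computation gives a 4.0 kcal/mol barrier, in electronic energy, above the separated molecules. A single starting conformer stands behind the barrier.

The next kind of energy on hand is free energy, with low modes after Grimme. That treatment gives each vibration a character between that of an oscillator and that of a free rotor, and the softer the vibration, the closer it lies to the rotor. The same saddle point then carries a 21.2 kcal/mol barrier, in free energy (298 K and 1 atm, low modes after Grimme), above the separated molecules. Set beside the first figure, on the scale of free energy, the barrier from the isolated molecules is 17.2 kcal/mol higher than in electronic energy.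

From where else can the count be made? The two partners offer a second zero. On that zero the saddle point stands at a 21.9 kcal/mol barrier, in electronic energy, above the partners' complex. The electronic barrier is 17.9 kcal/mol higher from the two partners' complex than from the isolated molecules. In free energy, that zero gives a 22.7 kcal/mol barrier, in free energy, above the complex of the two partners.

What lies on the product side? The step has a reaction energy of 4.4 kcal/mol, in electronic energy, from one end of the path to the other (counted from the reactants' complex, not from the separated molecules). The potential imitates ωB97M-V/def2-TZVPD. To agree with DFT on steps of this kind, the energy of the saddle point was lowered by three tenths of a kcal/mol. Electronic energies hold no zero-point energy, while a hydrogen moves in this step.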